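`CC(C)[C:9](C)=[C:4]=O.CC[CH:5]=[O:2]`

The bonds at stake here are C9-C5, C4-O2, C9-C4 and C5-O2, labels as in the reaction `CC(C)[C:9](C)=[C:4]=O.CC[CH:5]=[O:2]>>CC[C@@H:5]1[C@:9](C)(C(C)C)[C:4](=O)[O:2]1`. The step drawn here, read from left to right, is a [2+2] cycloaddition of a ketene with a carbonyl compound to a beta-lactone.

Left-hand partner, for my later self: the ketene `C[C:9](=[C:4]=O)C(C)C`. C9 carries a methyl group and an isopropyl group and is double-bonded to C4. C4 stands between C9 and an oxygen that has no label, with a double bond to each of them and nothing else on it. The other partner, `CC[CH:5]=[O:2]`, is propanal. C5 is its aldehyde carbon: it bears one hydrogen and an ethyl group and is double-bonded to O2, and O2 carries nothing else. Both partners are neutral as drawn, with no formal charges anywhere.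

Now the changes. C9-C5 forms, joining the substituted ketene carbon to the aldehyde carbon. C4-O2 forms, joining the aldehyde oxygen to the carbonyl carbon of the ketene. C9-C4 drops to a single bond, and C5-O2 drops to a single bond. No atom leaves and no hydrogen moves, and the double bond from C4 to the unlabelled oxygen is there on both sides.

New in the product `CC[C@H:5]1[O:2][C:4](=O)[C@@:9]1(C)C(C)C` is a four-membered ring of C5, C9, C4 and O2. C9 is now a quaternary ring carbon that holds on to its methyl and isopropyl groups, and C5 is a ring carbon with its ethyl group and hydrogen. Both are stereocentres, configured as drawn. C4 is the ring carbonyl carbon, and O2 is the ring oxygen.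

Both barriers are electronic energies in the gas phase, counted from the separated molecules, on geometries from B3LYP-D3(BJ)/def2-SVP. This step's barrier is 23.4 kcal/mol at B3LYP-D3(BJ)/def2-SVP and 26.4 kcal/mol at B3LYP-D3(BJ)/def2-TZVP: it moves by +3.0 kcal/mol. Eight of ten of the 357 steps of its class computed alike show a move between +2.2 kcal/mol and +4.1 kcal/mol, with a median of +3.0 kcal/mol: this step lies inside that span. For a next step of this class computed alike: add the class's median to the barrier at B3LYP-D3(BJ)/def2-SVP and allow for 1.1 kcal/mol: so near the sum came to the barrier at B3LYP-D3(BJ)/def2-TZVP in eight of ten or more of these steps. For this step too the sum came within the allowance: 26.4 kcal/mol, 0.0 kcal/mol from its barrier at B3LYP-D3(BJ)/def2-TZVP.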